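The reactants as drawn are `C[C-:9](O)[O+:4]=[CH2:2]` and `N=[CH2:8]`; the product is `[H]/N=[CH:8]/[C:9](C)(O)[O:4][CH3:2]`. In the first reactant, C9 carries a formal negative charge, a methyl group and a hydroxyl group, and it is bonded to the positively charged O4, which is drawn with a double bond to the unsubstituted methylene carbon C2. In the second reactant, C8 is doubly bonded to nitrogen and bears H8. Between reactants and product, C9-C8 forms, C2-H8 forms, and C8-H8 breaks. The atoms C2, O4, C9, C8 and H8 make up the five-membered ring of the transition state.

From the structures alone, the forecaster reasoned that the charged reactant is a high-energy species and that the saddle point should come early. The forecaster argued that a real barrier should remain, since the bond from C8 to H8 was thought to be strong and hardly acidic. It reasoned that the five-membered arrangement would force a bent hydrogen transfer at a cost in energy. The forecaster thought the methyl and hydroxyl groups on C9 would make the three-atom unit unsymmetrical, so that basic character should fall partly on C2. H8 was expected to sit closer to C8 than to C2. The forecaster inferred that the loss of the old bond to hydrogen should be further along than the making of the new one.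

The RGD1 data set gives the saddle point and the energies: electronic energies at B3LYP-D3/TZVP in the gas phase, each side as the set optimised it, each molecule on its own. Ours, on the set's geometries, are the bond orders (Wiberg, IAO basis) and the IAO charges, at B3LYP-D3(BJ)/def2-SVP. The set assigned the saddle point to this reaction with a trained classifier, and it reports no path followed from it at a DFT level.

The geometry of the ring comes first. The optimised saddle point has 2.13 Å for C9-C8 and 1.74 Å for C2-H8 and 1.19 Å for C8-H8 at the transition state. For the breaking bond, the forecast of 1.30 Å for C8-H8 came out 0.11 Å too long, which counts as a hit. The forecast of 1.50 Å for C2-H8 came out 0.24 Å too short.

How far has each bond changed in this picture? In bond-order terms, C9-C8 stands at 36% of its change in bond order. For the two bonds to hydrogen, C2-H8 stands at 26% of its change in bond order, and C8-H8 stands at 25% of its change in bond order. On that pair, the blind forecast that C8-H8 would be further along than C2-H8 at the transition state stays open: the calculation does not settle it. On average the three forming and breaking bonds stand at 29% of their change in bond order at the transition state, and this is an early transition state.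

The energies remain. The calculation finds a barrier above the separate reactants that comes to 3.8 kcal/mol. As to its height, the blind forecast of 20.0 kcal/mol for the barrier came out 16.2 kcal/mol too high. The comparison of the two sides gives a reaction energy that comes to -76.8 kcal/mol. The back reaction faces a reverse barrier above the product that comes to 80.6 kcal/mol.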